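`N[CH2:5][C:9](N)(C[CH:4]=[O:7])[OH:3]`

Ring first: at the saddle point the reacting atoms close a ring of six, namely C5, C9, O3, H3, O7 and C4. Everything that changes in this step changes around that loop.

The step is `N[CH2:5][C:9](N)(C[CH:4]=[O:7])[OH:3]>>N[CH2:5][CH:4](C[C:9](N)=[O:3])[OH:7]`. In the reactant `N[CH2:5][C:9](N)([OH:3])C[CH:4]=[O:7]`, C9 carries an amino group, the hydroxyl O3-H3, the aminomethyl carbon C5 and a methylene that leads on to the aldehyde carbon C4. The product `N[CH2:5][CH:4]([OH:7])C[C:9](N)=[O:3]` has C5 on C4, the former H3 on O7, and an amide at C9. Reading the bonds off the two drawings: C5-C9 breaks and O3-H3 breaks. C4-C5 forms and O7-H3 forms. C9-O3 rises to a double bond, and C4-O7 drops to a single bond. So the aminomethyl group moves from one carbon to the other while the hydrogen crosses from one oxygen to the other. The methylene between C9 and C4 stays where it is and is not part of the ring of reacting atoms.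

Geometry: the saddle point and the minima on both sides of it were optimised at B3LYP-D3(BJ)/def2-SVP in the gas phase. The other levels are single points on those structures.

Questions to keep for later. How high is the barrier for a carbon shift coupled to a hydrogen transfer like this one? What does the dispersion term do to it? By how much does the number differ once the same structures are evaluated at another level?

Convention for these notes: what follows is electronic energy at B3LYP-D3(BJ)/def2-SVP in the gas phase wherever nothing else is named, with each barrier counted from the minimum at the reactant end of the path.

Shifts before absolute values. Starting with the dispersion term, at B3LYP-D3(BJ)/def2-SVP, in electronic energy, the D3(BJ) dispersion term lowers the barrier, counted from the minimum at the reactant end of the path, by 1.5 kcal/mol. Moving on to the other level, set against B3LYP-D3(BJ)/def2-SVP, ωB97M-V/def2-TZVP//B3LYP-D3(BJ)/def2-SVP raises the barrier, counted from the minimum at the reactant end of the path, by 9.1 kcal/mol, both in electronic energy in the gas phase.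

Now the barriers themselves: with the saddle point and the minima on both sides kept as optimised at B3LYP-D3(BJ)/def2-SVP, the barrier in electronic energy above the minimum at the reactant end of the path in the gas phase comes to 47.0 kcal/mol at B3LYP-D3(BJ)/def2-SVP, 48.5 kcal/mol at B3LYP/def2-SVP and 56.1 kcal/mol at ωB97M-V/def2-TZVP.

Reaction energies, kept apart from the barriers. For the geometry's own level the calculation finds a reaction energy in electronic energy between the minima at the two ends of the path at B3LYP-D3(BJ)/def2-SVP in the gas phase that comes to -23.7 kcal/mol. With the dispersion term left out there is a reaction energy in electronic energy between the minima at the two ends of the path at B3LYP/def2-SVP//B3LYP-D3(BJ)/def2-SVP in the gas phase that comes to -23.4 kcal/mol. The remaining single point yields a reaction energy in electronic energy between the minima at the two ends of the path at ωB97M-V/def2-TZVP//B3LYP-D3(BJ)/def2-SVP in the gas phase that comes to -21.3 kcal/mol.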